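What sits on the reacting atoms of `C=[CH2:3].[H]/N=[C:1](\N)[N:6](N)N>>[H]/N=[CH:1]\N.C=[CH:3][N:6](N)N`? On one side stands ethene, `C=[CH2:3]`, whose C3 bears H3, a second hydrogen and a double bond to a methylene end. On the other stands `[H]/N=[C:1](\N)[N:6](N)N`, whose C1 bears no hydrogen: it carries a double bond to an imine nitrogen with its hydrogen, a single bond to an amino group, and a single bond to N6. N6 bears no hydrogen either, and its two remaining bonds go to two amino groups.

In this step a carbon-hydrogen bond forms, a carbon-nitrogen bond forms, a carbon-hydrogen bond breaks and a carbon-nitrogen bond breaks; the steps of its class, steps that start from two molecules, taken from a public data set and computed anew, all share this pattern of bonds between the same elements. The class takes in which changing bonds share an atom and leaves out all else in a structure; in size the members go up to 9 non-hydrogen atoms.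

Which bonds are given up? C3-H3 breaks on the ethene side and N6-C1 breaks on the other. H3 and N6 each leave one carbon for the other carbon in the same step, and N6 takes both its amino groups along.

What do the atoms form at the saddle point? There C1, H3, C3 and N6 make up a ring of four atoms.

What is new in the products? C1-H3 is the new bond in `[H]/N=[CH:1]\N`, where C1 now bears a hydrogen. N6-C3 is the new bond in `C=[CH:3][N:6](N)N`, where C3 now bears a nitrogen with two amino groups.

Both barriers are electronic energies in the gas phase, counted from the separated molecules, on geometries from B3LYP-D3(BJ)/def2-SVP.

At M06-2X/def2-TZVP this step's barrier is 86.1 kcal/mol, at ωB97M-V/def2-TZVP 87.6 kcal/mol: a move by +1.5 kcal/mol. Among the 60 steps of its class computed alike the median move is +1.0 kcal/mol; between -0.5 kcal/mol and +1.5 kcal/mol lie eight of ten: this step lies at the upper edge of that span. The class moves by +1.0 kcal/mol in the median, by less than its allowance; on a single step the median may help or not; for a next step of this class computed alike, add the class's median to its barrier at M06-2X/def2-TZVP and allow 1.5 kcal/mol either way for the barrier at ωB97M-V/def2-TZVP: of the steps counted, eight of ten or more bear that out. If nothing is added, this step's barrier at M06-2X/def2-TZVP is 1.5 kcal/mol off the one at ωB97M-V/def2-TZVP; the class's median added gives a sum of 87.1 kcal/mol, 0.5 kcal/mol away: within the allowance. This step belongs to the 60 steps counted.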